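Question: in the step `Br[C:8]#[N+:5][O-:3].CC(=O)OC[CH:7]=[C:1](C)C>>CC(=O)OC[C@@H:7]1[O:3][N:5]=[C:8](Br)[C:1]1(C)C`, which bonds are made and broken, and how high is the barrier?

Two bonds form, C8-C1 and O3-C7, and no bond breaks outright. C8-N5, drawn as a triple bond in `[O-:3][N+:5]#[C:8]Br`, drops to a double bond in the product. C1-C7, the double bond of `CC(=O)OCC=C(C)C`, drops to a single bond. O3-N5 is drawn as a single bond on both sides, but the drawing of the reactant puts a formal positive charge on N5 and a formal negative charge on O3, and the drawing of the product puts no formal charge on either atom.

Now the atoms themselves. In the first reactant a chain runs from O3 through N5 to C8, and C8 bears the bromine atom. The second reactant has two unlike ends to its double bond: C1 bears two methyl groups and no hydrogen, while C7 bears one hydrogen and a methylene group that carries the acetate ester. The ends of the chain join the ends of the double bond in one way only: C8 bonds to C1, and O3 bonds to C7. Both new bonds belong to the same step, a cycloaddition, and the reacting atoms at the saddle point form a ring of five atoms.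

The product is `CC(=O)OC[C@@H:7]1[O:3][N:5]=[C:8](Br)[C:1]1(C)C`. Its ring runs O3, N5, C8, C1, C7 and back to O3. The bromine atom stays on C8, C1 keeps both methyl groups, and C7 keeps its hydrogen and the ester-bearing methylene group. C7 is a stereocentre in the product as drawn, and neither reactant has one. That leaves the height of the barrier.

Energies are electronic, at B3LYP-D3(BJ)/def2-SVP; the barrier is counted from the complex of the two partners; each number in a solvent rests on single points at the gas-phase geometries and is set against the gas phase; 0.5 kcal/mol or less counts as about the same. For this ring closure the calculation finds a barrier of 12.4 kcal/mol in the gas phase. The conductor-like model raises the barrier by 0.9 kcal/mol in acetonitrile and raises it by 0.4 kcal/mol in toluene: the second counts as about the same as in the gas phase. SMD lowers the barrier by 0.1 kcal/mol in acetonitrile and lowers it by 0.1 kcal/mol in toluene: both count as about the same as in the gas phase. Between the conductor-like model and SMD the barrier differs most for acetonitrile: by 1.0 kcal/mol, SMD's being the lower. Charges are IAO charges. The labelled atoms are C8, N5 and O3 of the bromine-bearing reactant and C1 and C7 of the ester-bearing reactant, and at them C8-C1 and O3-C7 form, C8-N5 drops to a double bond and C1-C7 drops to a single bond. The labelled atoms bear 0.29 e less charge, whatever its sign, at the transition state than at the reactant end of the path. Of every 100 steps computed alike whose labelled atoms bear over 0.10 e less charge, signs aside, at the transition state, acetonitrile in the conductor-like model lowers the barrier in 30, leaves it about the same in 35 and raises it in 35: this step is one of the 35 with the higher barrier; in SMD acetonitrile leaves this step's barrier about the same.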